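I look at the drawing before anything else. On one side sits `[N-:7]=[N+:3]=[N:2]c1cccc(Cl)c1`. A benzene ring with a chlorine meta to the chain carries the azide group through N2. The chain runs N2, N3, N7, with a formal plus charge on N3 and a formal minus charge on N7. On the other side sits `O=[N+]([O-])[C:1]1=[CH:4]CCC1`. Its double bond is C1-C4, inside a five-membered carbon ring. C1 carries the nitro group. C4 carries a hydrogen. The other three ring atoms are methylene groups.

Now the whole change: `Clc1cccc([N:2]=[N+:3]=[N-:7])c1.O=[N+]([O-])[C:1]1=[CH:4]CCC1>>O=[N+]([O-])[C@@:1]12CCC[C@@H:4]1[N:7]=[N:3][N:2]2c1cccc(Cl)c1`. I read the new connections off the product. Two bonds form, N2-C1 and N7-C4. N2 lands on the carbon with the nitro group, and N7 lands on the carbon with the hydrogen. C1-C4 drops to a single bond. N2-N3 drops to a single bond. The product holds a new five-membered ring made of C1, C4, N7, N3 and N2. As drawn, from left to right, this step is a 1,3-dipolar cycloaddition of an azide to an alkene. At the saddle point the reacting atoms form a ring of five atoms.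

The drawing gives me connections and no energies. So I put my questions down. How high is the barrier? How far does that number differ from level to level? Which way does each shift go? How large is the reaction energy at each level?

The saddle point and the minima on both sides were optimised at B3LYP-D3(BJ)/def2-SVP. Every other level here is a single point on those structures. The level is B3LYP-D3(BJ)/def2-SVP in the gas phase, the energies are given in electronic energy and a barrier is counted from the separated molecules, unless something else is named.

I take the three other levels in turn and begin with the shifts. From B3LYP-D3(BJ)/def2-SVP to M06-2X/def2-TZVP//B3LYP-D3(BJ)/def2-SVP the barrier, counted from the separated molecules, rises by 9.5 kcal/mol; both barriers are in electronic energy in the gas phase. Now a different functional and a different basis set. From B3LYP-D3(BJ)/def2-SVP to ωB97X-D/6-311+G(d,p)//B3LYP-D3(BJ)/def2-SVP the barrier, counted from the separated molecules, rises by 5.3 kcal/mol; both barriers are in electronic energy in the gas phase. Now the same functional with another basis set. From B3LYP-D3(BJ)/def2-SVP to ωB97X-D/def2-TZVP//B3LYP-D3(BJ)/def2-SVP the barrier, counted from the separated molecules, rises by 9.3 kcal/mol; both barriers are in electronic energy in the gas phase.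

Next I want the barriers themselves, in that order of levels, with the starting level in front. The starting value is an 8.6 kcal/mol barrier at B3LYP-D3(BJ)/def2-SVP in the gas phase, in electronic energy, above the separated molecules. The first single point yields an 18.1 kcal/mol barrier at M06-2X/def2-TZVP//B3LYP-D3(BJ)/def2-SVP in the gas phase, in electronic energy, above the separated molecules. Next comes a 13.9 kcal/mol barrier at ωB97X-D/6-311+G(d,p)//B3LYP-D3(BJ)/def2-SVP in the gas phase, in electronic energy, above the separated molecules. The third single point yields a 17.9 kcal/mol barrier at ωB97X-D/def2-TZVP//B3LYP-D3(BJ)/def2-SVP in the gas phase, in electronic energy, above the separated molecules.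

That leaves the step as a whole, from the two separate molecules to `O=[N+]([O-])[C@@]12CCC[C@@H]1N=NN2c1cccc(Cl)c1`. The calculation gives a reaction energy of -31.1 kcal/mol at B3LYP-D3(BJ)/def2-SVP in the gas phase, in electronic energy, between the separate, relaxed molecules of the two sides. I keep the order of levels. Next comes a reaction energy of -29.7 kcal/mol at M06-2X/def2-TZVP//B3LYP-D3(BJ)/def2-SVP in the gas phase, in electronic energy, between the separate, relaxed molecules of the two sides. Then there is a reaction energy of -34.3 kcal/mol at ωB97X-D/6-311+G(d,p)//B3LYP-D3(BJ)/def2-SVP in the gas phase, in electronic energy, between the separate, relaxed molecules of the two sides. The third single point yields a reaction energy of -30.0 kcal/mol at ωB97X-D/def2-TZVP//B3LYP-D3(BJ)/def2-SVP in the gas phase, in electronic energy, between the separate, relaxed molecules of the two sides.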